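`C[C@@:7]12CC[C@@H:6]([N:4]=[N:2]1)[N:1]=[N:3]2>>C[C:7]1=[N:2][N:4]=[CH:6]CC1.[N:1]#[N:3]`

`C[C@:7]12C[C@H](C(N)=O)[C@H:6]([N:4]=[N:2]1)[N:1]=[N:3]2>>C[C:7]1=[N:2][N:4]=[CH:6][C@@H](C(N)=O)C1.[N:1]#[N:3]`

The pair shown is made of two reactions of a single class: each time, from left to right as drawn, a retro-Diels-Alder loss of dinitrogen from the bridged adduct of an azine and an alkene or allene.

One hydrogen atom of the hydrogen member is a carbamoyl group in the carbamoyl member, and this is the single change between the two structures. On the left-hand side of each reaction stands one bridged bicyclic molecule. Its bridgeheads are C7, which carries a methyl group, and C6, which carries a hydrogen atom; three bridges link them: N2 and N4, N3 and N1, and a chain of two carbons. The right-hand side holds two molecules, a six-membered ring and dinitrogen. In both members, C7-N3 breaks and N1-C6 breaks, and N1 and N3 leave as the dinitrogen molecule. C7-N2 rises to a double bond, C6-N4 rises to a double bond, and N3-N1 rises to a triple bond, while N4-N2 drops to a single bond. The carbamoyl group stands on the chain carbon bonded to C6. On the left-hand side it therefore sits next to C6, an atom whose bonds change, and a methylene carbon separates it from C7. On the right-hand side it has the same place in the ring, next to C6.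

A reaction energy is, for both members, the difference between the separate, relaxed molecules of the two sides, left-hand side subtracted from right-hand side; only the medium changes; the reaction energies stay electronic and at B3LYP-D3(BJ)/def2-SVP; the four numbers rest on the structures optimised in the gas phase; lower means more negative or less positive, and a lower member is named only where the two differ by more than 1.0 kcal/mol.

The hydrogen member's reaction energy in the gas phase amounts to -32.3 kcal/mol, the carbamoyl member's to -34.3 kcal/mol: a difference of 2.0 kcal/mol, and the carbamoyl member lies lower.

For the reaction energy in a conductor-like polarizable continuum model of toluene the calculation returns -32.4 kcal/mol for the hydrogen member and -33.5 kcal/mol for the carbamoyl member; the carbamoyl member's reaction energy is the lower of the two, by 1.1 kcal/mol.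

The carbamoyl member's reaction energy less the hydrogen member's equals the energy of an exchange on paper, in which the carbamoyl member's reaction runs forwards and the hydrogen member's backwards.

Putting the conductor-like model of toluene in place of the gas phase shifts the hydrogen member's reaction energy by -0.1 kcal/mol and the carbamoyl member's by +0.8 kcal/mol; the difference between the two changes by 0.9 kcal/mol, from -2.0 kcal/mol to -1.1 kcal/mol.

For 416 counted pairs from 385 reactions of the class, one reaction energy shifts by 1.3 kcal/mol and a pair's difference by 0.2 kcal/mol (median sizes); in eight pairs out of ten the difference changes by 0.4 kcal/mol at most; 191 pairs can be ranked in the gas phase, and in the conductor-like model of toluene the ranking is unchanged in 179, reversed in none and lost, as too close, in 12; this pair was itself counted for the class.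

Looking ahead to the next pair of this class, the difference in the conductor-like model of toluene can be put equal to the one in the gas phase, a rule that is off by 0.4 kcal/mol or less eight times out of ten; of the 191 ranked pairs the ranking survives in 179; for a single reaction energy the median shift is 1.3 kcal/mol: at least twice a difference's 0.2 kcal/mol; what is measured is the change of medium, not the error of the continuum model.

Carried over unchanged, this pair's difference would be off by 0.9 kcal/mol, outside the 0.4 kcal/mol allowed; the ranking is the same both times: the carbamoyl member lies lower in the gas phase and in the conductor-like model of toluene.

How often such an estimate holds was counted on some computed cases of the class; for further cases it may hold less often.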